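Bonds to make and break, by label, in this reaction: `c1ccc(C[N:1]=[N+:7]=[N-:8])cc1.C[C:9]1=[CH:2]C1>>C[C@@:9]12C[C@@H:2]1[N:8]=[N:7][N:1]2Cc1ccccc1`. As drawn, from left to right, this step is a 1,3-dipolar cycloaddition of an azide to an alkene. Partners first. The azide is benzyl azide: N1 carries the benzylic methylene group and is joined to N7, and N7 is joined to the terminal N8. Formal charges as drawn: plus on N7, minus on N8. The alkene is a cyclopropene with its double bond between C9 and C2. C9 carries the methyl group, C2 carries a hydrogen, and the third ring carbon is an unlabelled methylene. New bonds: N1-C9 forms, putting the benzyl-bearing nitrogen on the methyl-bearing carbon, and N8-C2 forms, putting the terminal nitrogen on the carbon with the hydrogen. Nothing breaks outright. N1-N7 drops to a single bond, and C9-C2 drops to a single bond. The product carries no formal charges. In it, N1, N7, N8, C2 and C9 make up a five-membered ring, and C9-C2 is shared with the three-membered carbon ring. C9 and C2 are both drawn as stereocentres. Each barrier stands above the separated molecules; all barriers rest on electronic energies from B3LYP-D3(BJ)/def2-SVP; every structure stays as optimised in the gas phase; a solvent model changes the energy alone. For this step the calculation gives a barrier of 9.6 kcal/mol in the gas phase and of 10.2 kcal/mol in a conductor-like polarizable continuum model of toluene, a shift of +0.6 kcal/mol with the change of medium. Looking at all 759 counted steps of this class, the barrier shifts by a median of +0.9 kcal/mol, in eight of ten steps by +0.4 kcal/mol to +1.6 kcal/mol; this step belongs to those counted and lies within that span. When a further step of the class is taken up, to get the barrier in the conductor-like model of toluene, add 0.9 kcal/mol to the one in the gas phase; the margin that goes with the estimate is 0.7 kcal/mol, the farthest that the span runs from its median; the margin is on the shift alone, not on how true the continuum model is; the margin of this class is larger than half of its median shift (0.7 kcal/mol against 0.9 kcal/mol): in eight of ten counted steps the barrier shifts the same way, by +0.4 kcal/mol at one end and +1.6 kcal/mol at the other. For the step at hand, 9.6 kcal/mol plus 0.9 kcal/mol gives 10.5 kcal/mol; the barrier computed in the conductor-like model of toluene is 10.2 kcal/mol, a distance of 0.3 kcal/mol, inside the margin; the barrier in the gas phase, left as it is, lies 0.6 kcal/mol from the value computed in the conductor-like model of toluene.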